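`CCC[C:8]#[N+:1][N-:9]C.CN(C)[C:2]#[N:6]`

The bonds that have to be made are C8-N6 and N9-C2, in the reaction `CCC[C:8]#[N+:1][N-:9]C.CN(C)[C:2]#[N:6]>>CCC[c:8]1[n:1][n:9](C)[c:2](N(C)C)[n:6]1`. In `CCC[C:8]#[N+:1][N-:9]C`, C8 carries a propyl chain and is drawn with a triple bond to N1, which bears a positive formal charge; N9, bonded to N1, bears a negative formal charge and a methyl group. In `CN(C)[C:2]#[N:6]`, C2 carries a dimethylamino group and is drawn with a triple bond to N6. C8-N1 and N6-C2 stand as triple bonds on the left of the arrow and as ring bonds on the right. The product `CCC[c:8]1[n:6][c:2](N(C)C)[n:9](C)[n:1]1` holds a five-membered ring of C8, N1, N9, C2 and N6, and it carries no formal charge. The step drawn here, read from left to right, is a 1,3-dipolar cycloaddition of a nitrile imine to a cyano group.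

The saddle point of this step and the minima on both sides were optimised at B3LYP-D3(BJ)/def2-SVP, and each further level is a single point on those geometries. How high is the barrier at each level? How far does the number differ from one level to another, and what reaction energy belongs to each level? The setting, unless another is named: electronic energy, B3LYP-D3(BJ)/def2-SVP, the gas phase, with a barrier measured from the complex of the two partners.

Two of the further levels stay with the functional family of the optimisation. In the calculation, going from B3LYP-D3(BJ)/def2-SVP to B3LYP/6-31G(d)//B3LYP-D3(BJ)/def2-SVP, in electronic energy in the gas phase, moves the barrier, counted from the complex of the two partners, by 0.0 kcal/mol: the two values count as about the same (this shift includes the effect of dropping the dispersion correction). For the second of this pair, going from B3LYP-D3(BJ)/def2-SVP to B3LYP-D3(BJ)/6-31G(d)//B3LYP-D3(BJ)/def2-SVP, in electronic energy in the gas phase, lowers the barrier, counted from the complex of the two partners, by 1.1 kcal/mol. Another functional comes next: going from B3LYP-D3(BJ)/def2-SVP to PBE0-D3(BJ)/def2-TZVP//B3LYP-D3(BJ)/def2-SVP, in electronic energy in the gas phase, moves the barrier, counted from the complex of the two partners, by 0.6 kcal/mol: the two values count as about the same. The remaining two levels share one functional and differ in basis set. Of these, going from B3LYP-D3(BJ)/def2-SVP to ωB97X-D/6-311+G(d,p)//B3LYP-D3(BJ)/def2-SVP, in electronic energy in the gas phase, raises the barrier, counted from the complex of the two partners, by 1.5 kcal/mol. For the other, going from B3LYP-D3(BJ)/def2-SVP to ωB97X-D/def2-SVP//B3LYP-D3(BJ)/def2-SVP, in electronic energy in the gas phase, raises the barrier, counted from the complex of the two partners, by 1.7 kcal/mol.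

The barriers themselves come next, headed by the geometry's own level and then in the same order of levels. In the calculation, the barrier in electronic energy above the complex of the two partners in the gas phase, always with the saddle point and the minima on both sides as optimised at B3LYP-D3(BJ)/def2-SVP, comes to 14.8 kcal/mol at B3LYP-D3(BJ)/def2-SVP, 14.8 kcal/mol at B3LYP/6-31G(d), 13.7 kcal/mol at B3LYP-D3(BJ)/6-31G(d), 14.2 kcal/mol at PBE0-D3(BJ)/def2-TZVP, 16.3 kcal/mol at ωB97X-D/6-311+G(d,p) and 16.5 kcal/mol at ωB97X-D/def2-SVP.

Now the reaction energies, in that order again. The step as drawn carries a -74.2 kcal/mol reaction energy at B3LYP-D3(BJ)/def2-SVP in the gas phase, in electronic energy, between the minima at the two ends of the path. Next in line stands a -73.3 kcal/mol reaction energy at B3LYP/6-31G(d)//B3LYP-D3(BJ)/def2-SVP in the gas phase, in electronic energy, between the minima at the two ends of the path. Beside it stands a -73.8 kcal/mol reaction energy at B3LYP-D3(BJ)/6-31G(d)//B3LYP-D3(BJ)/def2-SVP in the gas phase, in electronic energy, between the minima at the two ends of the path. With another functional the step has a -81.3 kcal/mol reaction energy at PBE0-D3(BJ)/def2-TZVP//B3LYP-D3(BJ)/def2-SVP in the gas phase, in electronic energy, between the minima at the two ends of the path. The pair that shares one functional opens with a -79.4 kcal/mol reaction energy at ωB97X-D/6-311+G(d,p)//B3LYP-D3(BJ)/def2-SVP in the gas phase, in electronic energy, between the minima at the two ends of the path. Its other member has a -84.6 kcal/mol reaction energy at ωB97X-D/def2-SVP//B3LYP-D3(BJ)/def2-SVP in the gas phase, in electronic energy, between the minima at the two ends of the path.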